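Notes on `COc1ccc(/[CH:1]=[CH:9]\[CH2:6][N:7]=[N+:4]=[N-:3])cc1>>COc1ccc([C@@H:1]([CH:9]=[CH2:6])[N:3]=[N+:4]=[N-:7])cc1`: N3-C1 has to form and N7-C6 has to break. As drawn, from left to right, this step is a [3,3]-sigmatropic shift of an allylic azide (Winstein rearrangement). The starting molecule is an open-chain allylic azide. C1 carries one hydrogen and a para-methoxyphenyl ring, and a double bond joins it to C9. C9 carries one hydrogen and is joined to C6, a methylene carbon. The aromatic ring and C6 are drawn cis across that double bond. C6 holds the azide through N7; N4 is the central nitrogen with the formal positive charge, and N3 is the terminal nitrogen with the formal negative charge. The reacting chain is made of three carbons and three nitrogens: C1, C9, C6 and N3, N4, N7. C9-C1 drops to a single bond and C6-C9 rises to a double bond. New in the product: C1 is a stereocentre bearing hydrogen, the aromatic ring, N3 and a vinyl group that ends in C6, and N7 is now the terminal azide nitrogen with the formal negative charge. One level throughout, B3LYP-D3(BJ)/def2-SVP, gas phase, geometries and harmonic frequencies included; in this class one molecule passes through the saddle point; each barrier is taken from the reactant at its lowest located minimum. The energy that vibrations keep at absolute zero, the zero-point energy, differs between starting point and saddle point: that difference is added to the electronic barrier. In electronic energy the barrier is 26.0 kcal/mol, with zero-point energy 24.4 kcal/mol: this step's correction comes to -1.6 kcal/mol. Among 71 steps of this class the correction runs from -1.6 kcal/mol to -1.1 kcal/mol in four cases of five, with -1.4 kcal/mol as its median; the step told here lies at the lower end of that range. For a further step of the class: its electronic barrier less 1.4 kcal/mol, margin 0.3 kcal/mol: enough in at least four of five counted steps. The rule's answer for this step is 24.6 kcal/mol, the calculated barrier 24.4 kcal/mol; they part by 0.2 kcal/mol: inside the margin.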